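How far have the two new bonds come when this step crosses its saddle point? The reaction as drawn is `N#Cc1cccc([C:9]#[N+:3][CH2-:1])c1.CC[C:2](C(F)(F)F)=[O:8]>>CC[C@:2]1(C(F)(F)F)[C:9](c2cccc(C#N)c2)=[N:3][CH2:1][O:8]1`. The step drawn here, read from left to right, is a 1,3-dipolar cycloaddition of a nitrile ylide to a carbonyl group. Partner A is `[CH2-:1][N+:3]#[C:9]c1cccc(C#N)c1`, which bears C1, N3 and C9, and partner B is `CC[C:2](=[O:8])C(F)(F)F`, which bears C2 and O8. C9 carries the aryl ring with its cyano group, and C1 is a methylene end. C2 is a carbonyl carbon that bears an ethyl group and a trifluoromethyl group. Two bonds form, C9-C2 and C1-O8, while C2-O8 drops to a single bond and N3-C9 drops from a triple to a double bond. The product is drawn with a five-membered ring. What has to be known is how long the new bonds are at the saddle point, and how much of each exists there.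

The optimised structure has lengths of 2.18 Å for C9-C2 and 2.36 Å for C1-O8 at the transition state. The ring closes with C9-C2 at 1.55 Å at the product end of the path and C1-O8 at 1.42 Å. Length alone leaves the second question open, and bond orders have to be brought in. By bond order is meant the Wiberg bond order in the IAO basis, by charge the IAO charge, at B3LYP-D3(BJ)/def2-SVP. The calculation finds a C9-C2 bond order of 0.34 at the transition state and a C1-O8 bond order of 0.16. What of the bonds already present? The same structure has a C2-O8 bond order of 1.59 and a C1-N3 bond order of 1.61. The two forming bonds have made 22% of their change in bond order on average, and the saddle point is early.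

Which partner gives up electrons on the way there? In the orbitals, the gap from the HOMO of partner A to the LUMO of partner B at B3LYP-D3(BJ)/def2-SVP, 4.3 eV, is smaller than the gap from the HOMO of partner B to the LUMO of partner A at B3LYP-D3(BJ)/def2-SVP, 5.6 eV. In the charges, partner A has given up 0.29 e of charge at the transition state.

Now the energies. What follows is electronic energy with zero-point energy at ωB97M-V/def2-TZVP on geometries from B3LYP-D3(BJ)/def2-SVP in the gas phase, with each barrier counted from the complex of the two partners, wherever nothing else is named. What does it cost to bend each partner into shape? In the calculation, the electronic distortion energy of partner A at B3LYP-D3(BJ)/def2-SVP in the gas phase, 9.6 kcal/mol, and that of partner B, 10.2 kcal/mol, are about the same. The bent partners then feel an electronic interaction energy of -27.6 kcal/mol between the two distorted partners at the transition state at B3LYP-D3(BJ)/def2-SVP in the gas phase. How high is the step? The calculation gives a barrier that comes to 2.9 kcal/mol in electronic energy with zero-point energy above the complex of the two partners at ωB97M-V/def2-TZVP//B3LYP-D3(BJ)/def2-SVP in the gas phase. And where does it end? The path closes with a -52.7 kcal/mol reaction energy in electronic energy with zero-point energy between the minima at the two ends of the path at ωB97M-V/def2-TZVP//B3LYP-D3(BJ)/def2-SVP in the gas phase.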